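Study notes on the isocyano-to-cyano shift. In `[C-:6]#[N+:7][c:1]1ccc([N+](=O)[O-])cc1` the ring carbon C1 bears N7, N7 bears the terminal C6, and the nitro group sits on the ring carbon para to C1. In `[N:7]#[C:6][c:1]1ccc([N+](=O)[O-])cc1` that same ring carbon bears C6, and N7 is now the terminal atom. Two bonds change: C1-C6 forms and C1-N7 breaks.

The forecaster pictured a unimolecular shift with C6 swinging round from N7 to C1. It reasoned that bending the linear isocyanide unit would set the price of the climb. It thought the ring could ease the bridged geometry through its pi system. The forecaster argued that the nitro group would pull density out of the ring. It expected that remote pull to raise the barrier a little. The forecaster judged a true nitrile with a strong carbon-nitrogen triple bond and a normal aryl-carbon single bond to be considerably more stable than the isocyanide unit. It expected the step to run downhill.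

Time for numbers. What follows is electronic energy at ωB97M-V/def2-TZVP on geometries from B3LYP-D3(BJ)/def2-SVP in the gas phase wherever nothing else is named, with each barrier counted from the reactant at its lowest located minimum. The calculation finds a barrier of 37.5 kcal/mol in electronic energy above the reactant at its lowest located minimum at ωB97M-V/def2-TZVP//B3LYP-D3(BJ)/def2-SVP in the gas phase for this shift. The blind forecast of 38.0 kcal/mol for the barrier in electronic energy above the reactant at its lowest located minimum at ωB97M-V/def2-TZVP//B3LYP-D3(BJ)/def2-SVP in the gas phase came out 0.5 kcal/mol too high, which counts as a hit. For the whole step the computed figure is a reaction energy of -19.0 kcal/mol in electronic energy between the separate, relaxed molecules of the two sides at ωB97M-V/def2-TZVP//B3LYP-D3(BJ)/def2-SVP in the gas phase. The blind forecast of -24.0 kcal/mol for the reaction energy in electronic energy between the separate, relaxed molecules of the two sides at ωB97M-V/def2-TZVP//B3LYP-D3(BJ)/def2-SVP in the gas phase came out 5.0 kcal/mol too low.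

Back to the saddle point, and to what "the barrier" can mean. Zero-point energy is the first kind to bring in, giving a barrier of 35.9 kcal/mol in electronic energy with zero-point energy above the reactant at its lowest located minimum at ωB97M-V/def2-TZVP//B3LYP-D3(BJ)/def2-SVP in the gas phase. The enthalpy of activation is the enthalpy of the saddle point minus that of the reactant, with zero-point and thermal vibrational energy included. That quantity comes to a barrier of 35.8 kcal/mol in enthalpy above the reactant at its lowest located minimum at ωB97M-V/def2-TZVP//B3LYP-D3(BJ)/def2-SVP in the gas phase. Free energy is next, at a barrier of 35.7 kcal/mol in free energy (harmonic, 1 atm) above the reactant at its lowest located minimum at ωB97M-V/def2-TZVP//B3LYP-D3(BJ)/def2-SVP in the gas phase. Seen from the level of the geometries, going from electronic energy to free energy (harmonic, 1 atm) at B3LYP-D3(BJ)/def2-SVP in the gas phase lowers the barrier, counted from the reactant at its lowest located minimum, by 1.8 kcal/mol. The low modes get their own treatment in a barrier of 35.7 kcal/mol in free energy (low modes after Grimme, 1 atm) above the reactant at its lowest located minimum at ωB97M-V/def2-TZVP//B3LYP-D3(BJ)/def2-SVP in the gas phase. The standard state comes next, with a barrier of 35.7 kcal/mol in free energy (harmonic, 1 M) above the reactant at its lowest located minimum at ωB97M-V/def2-TZVP//B3LYP-D3(BJ)/def2-SVP in the gas phase. With both changes in place the value is a barrier of 35.7 kcal/mol in free energy (low modes after Grimme, 1 M) above the reactant at its lowest located minimum at ωB97M-V/def2-TZVP//B3LYP-D3(BJ)/def2-SVP in the gas phase.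

The method is the other thing to vary. On the geometries optimised at B3LYP-D3(BJ)/def2-SVP, the saddle point's and those of the minima on both sides, the barrier in electronic energy above the reactant at its lowest located minimum in the gas phase comes to 42.6 kcal/mol at B3LYP-D3(BJ)/def2-SVP, 39.6 kcal/mol at B3LYP-D3(BJ)/6-31G(d), 37.7 kcal/mol at M06-2X/6-311+G(d,p), 38.7 kcal/mol at M06-2X/6-31G(d) and 37.5 kcal/mol at ωB97M-V/def2-TZVP. Taken one at a time, going from B3LYP-D3(BJ)/def2-SVP to B3LYP-D3(BJ)/6-31G(d)//B3LYP-D3(BJ)/def2-SVP, in electronic energy in the gas phase, lowers the barrier, counted from the reactant at its lowest located minimum, by 3.0 kcal/mol. Staying with that reference, going from B3LYP-D3(BJ)/def2-SVP to M06-2X/6-31G(d)//B3LYP-D3(BJ)/def2-SVP, in electronic energy in the gas phase, lowers the barrier, counted from the reactant at its lowest located minimum, by 3.9 kcal/mol. Going from B3LYP-D3(BJ)/def2-SVP to M06-2X/6-311+G(d,p)//B3LYP-D3(BJ)/def2-SVP, in electronic energy in the gas phase, lowers the barrier, counted from the reactant at its lowest located minimum, by 4.9 kcal/mol.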